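`Cl[C:6]1=[CH:7][CH:1]=[CH:9]C1.c1coc([CH:2]=[O:3])n1`

The question is what happens to the barrier and to the transition state of this cycloaddition when the group on C2 is oxazol-2-yl in one reaction and 1,3-dioxolan-2-yl in the other.

The diene is `Cl[C:6]1=[CH:7][CH:1]=[CH:9]C1`. C6 carries the chlorine, C9 is the other end of the diene, and a ring methylene links the two. The aldehyde `c1coc([CH:2]=[O:3])n1` has the oxazol-2-yl group on C2, and the aldehyde `C1COC([CH:2]=[O:3])O1` has the 1,3-dioxolan-2-yl group on that same atom. For the oxazol-2-yl member the reaction as drawn is `Cl[C:6]1=[CH:7][CH:1]=[CH:9]C1.c1coc([CH:2]=[O:3])n1>>Cl[C@:6]12C[C@H:9]([CH:1]=[CH:7]1)[C@@H:2](c1ncco1)[O:3]2`. Two bonds form, C9-C2 and C6-O3. The changed group stands directly on C2, an atom that gains a bond, and its neighbour O3 gains the other. C1-C7 rises to a double bond. C9-C1 drops to a single bond, C7-C6 drops to a single bond and C2-O3 drops to a single bond.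

The forecaster reasoned that the oxazole ring would pull electron density from C2 through the pi system and would lower the accepting orbital of the carbonyl. It reasoned that this ring would also spread the partial positive character at C2. The forecaster thought the 1,3-dioxolan-2-yl ring would withdraw inductively through its two oxygens and would be unable to conjugate with the carbonyl. It judged the flat oxazole ring to take up less room than the puckered 1,3-dioxolan-2-yl ring. The forecaster concluded that the oxazol-2-yl member would have the lower barrier and that the gap would be clear.

Here the level is ωB97M-V/def2-TZVP//B3LYP-D3(BJ)/def2-SVP in the gas phase, energies are told in electronic energy and a barrier is measured from the separated molecules, save where something else is named. Each member's transition state is the exo one; the endo paths are not compared here. The blind forecast that the oxazol-2-yl member would have the lower barrier does not hold: the barrier in electronic energy above the separated molecules at ωB97M-V/def2-TZVP//B3LYP-D3(BJ)/def2-SVP in the gas phase for the 1,3-dioxolan-2-yl member, 14.2 kcal/mol, is lower than that for the oxazol-2-yl member, 17.9 kcal/mol. On the size of the gap, the blind forecast of 2.5 kcal/mol for the gap by which the oxazol-2-yl member would lie below the other, both barriers taken in electronic energy above the separated molecules at ωB97M-V/def2-TZVP//B3LYP-D3(BJ)/def2-SVP in the gas phase, came out 6.2 kcal/mol too large. From one member to the other, the barrier in electronic energy above the separated molecules at ωB97M-V/def2-TZVP//B3LYP-D3(BJ)/def2-SVP in the gas phase of the oxazol-2-yl member lies 3.7 kcal/mol above that of the 1,3-dioxolan-2-yl member.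

Now to the two transition states. By bond order is meant the Wiberg bond order in the IAO basis, at B3LYP-D3(BJ)/def2-SVP. The transition state is central in both members. The bond to ask about now is C9-C2, which ends on the carbon bearing the changed group. The two members are about the same in the mean share of their change in bond order that the two forming bonds have made and the share of its change in bond order that C9-C2 has made, all at the transition state. Next comes C6-O3, the bond of the oxygen beside that carbon. The share of its change in bond order that C6-O3 has made at the transition state of the 1,3-dioxolan-2-yl member, 27%, is smaller than that at the transition state of the oxazol-2-yl member, 38%. Within each member the two forming bonds can be set against each other: at the transition state of the 1,3-dioxolan-2-yl member, C6-O3 is less advanced than C9-C2, and at the transition state of the oxazol-2-yl member, C9-C2 is further along than C6-O3.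

How evenly do the two bonds change? The synchronicity at the transition state of the 1,3-dioxolan-2-yl member, 0.65, is smaller than that at the transition state of the oxazol-2-yl member, 0.83. And where does the step end? The reaction energy in electronic energy between the separate, relaxed molecules of the two sides at ωB97M-V/def2-TZVP//B3LYP-D3(BJ)/def2-SVP in the gas phase for the oxazol-2-yl member, -13.8 kcal/mol, is higher than that for the 1,3-dioxolan-2-yl member, -18.5 kcal/mol. For comparison, the barrier in electronic energy above the separated molecules at B3LYP-D3(BJ)/def2-SVP in the gas phase for the oxazol-2-yl member, 15.4 kcal/mol, is higher than that for the 1,3-dioxolan-2-yl member, 9.0 kcal/mol.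

Does the share of C6-O3 go along with the barrier here?

In this pair the lower barrier in electronic energy above the separated molecules at ωB97M-V/def2-TZVP//B3LYP-D3(BJ)/def2-SVP in the gas phase goes with the smaller share of its change in bond order that C6-O3 has made at the transition state.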